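Here is the step on our board: `[CoH:6]<-1(<-[C-]#[O+])(<-[CH:3](CNCCCCNC)=[CH2:5]1)(<-[P:1](c1ccccc1)(c1ccccc1)c1ccccc1)<-[C-:4]#[O+]>>[Co:6]([C@H:3]([CH3:5])CNCCCCNC)(<-[C-]#[O+])(<-[P:1](c1ccccc1)(c1ccccc1)c1ccccc1)<-[C-:4]#[O+]`. We begin at the methyl group on the end amine nitrogen, walk along the methylene chain, pass through the other amine nitrogen and reach C3, which carries that chain and is double-bonded to the terminal methylene C5. Both alkene carbons sit on Co6, and H6 sits on Co6 as well. An arrow in the drawing marks a ligand atom that lends electrons to the metal, and arrows from neighbouring carbons stand together for one side-on hold. The ligands of Co6 at the start include triphenylphosphine and two carbon monoxide ligands. At the start P1 stands beside H6 on Co6, and the alkene starts turned across the bond from Co6 to H6 and must line up on the way. What happens here is an insertion of an alkene into a cobalt-hydrogen bond that gives the branched alkyl. C5-H6 forms, and Co6-H6 and Co6-C5 pass into an agostic contact. The drawing omits it, but at the end H6 and C5 are still held by Co6, an agostic contact. The source of geometries and energies is OrbMol v2 (a neural network potential); OrbMol v2 was fitted to ωB97M-V/def2-TZVPD; a small network taught at that level on like steps corrected geometries and energies alike. All three points were computed with paired spins, as a singlet.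

The forecaster had the drawing, the kind of step, the method and a note on the starting form, but no number. The forecaster read the start as a saturated cobalt hydride and judged that the alkene had to turn until C3 and C5 lay roughly in the plane of the Co6-H6 bond, paying with some lost electron flow from metal to alkene and a brush past the phosphine. The carbon monoxide ligands competed for the metal's electrons, so the alkene seemed only moderately held and the turn not very expensive. With H6 going to the terminal C5 and C3 staying on cobalt, the forecaster saw a crowded secondary alkyl whose branched carbon met the phenyl rings as it tightened onto the metal, and this added to the cost of an otherwise easy hydrogen migration. The product had lost the alkene's donation, though it gained a strong carbon-hydrogen bond and perhaps an agostic contact from the new methyl group, with weak help from the flexible amine chain, and the balance looked mildly uphill. A step this near to level pointed to a saddle point central to slightly late, with H6 well stretched from cobalt yet still bound and the C5-H6 distance still long.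

Now we turn to the calculation. Values are gas-phase electronic energy, counted from the starting minimum. The step climbs an activation barrier of 8.6 kcal/mol. The path was traced from a single starting conformer. The guess of 12.0 kcal/mol for the barrier lay 3.4 kcal/mol too high. Forms with the ligands rearranged were not computed. Zero-point energy is not part of the electronic energies, and a hydrogen moves in this step. The end lies 1.2 kcal/mol below the start, and we read a return barrier of 9.8 kcal/mol. The guess of 3.0 kcal/mol for the end minus the start lay 4.2 kcal/mol too high.

We take the bonds in turn. In the starting form C3-C5 is 1.39 Å, at the top of the barrier 1.40 Å, in the final form 1.50 Å. Co6-C3 is 2.08 Å at the top of the barrier and 1.96 Å in the final form. Co6-C4 stands at 1.76 Å at the top of the barrier, against 1.81 Å in the starting form and 1.75 Å in the final form. Co6-P1 is 2.16 Å in the starting form, 2.21 Å at the top of the barrier and 2.21 Å in the final form. Co6-C5 is 2.06 Å in the starting form, 2.11 Å at the top of the barrier and 2.20 Å in the final form, and the angle Co6-H6-C5 is 84° at the top of the barrier. C5-H6 moves from 1.67 Å at the top of the barrier to 1.17 Å in the final form. For C5-H6 in the transition state the forecast came to 1.70 Å, 0.03 Å too long. Co6-H6 runs from 1.47 Å in the starting form to 1.49 Å at the top of the barrier and to 1.74 Å in the final form. The guess for Co6-H6 in the transition structure, 1.50 Å, ended up 0.01 Å too long. Still, Co6-H6 and C3-C5 have barely stretched there, so by these bonds the saddle point lies earlier than the forecast of central to slightly late. The drawing fixed which carbon ends on cobalt, and the calculation did not choose it.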